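`C=C/[CH:9]=[CH:6]\[CH:7]=[CH:4]/[CH2:3]C(F)(F)F>>C=C[CH2:9]/[CH:6]=[CH:7]\[CH:4]=[CH:3]\C(F)(F)F`

`C=C/[CH:9]=[CH:6]\[CH:7]=[CH:4]/[CH2:3]OC(C)(C)C>>C=C[CH2:9]/[CH:6]=[CH:7]\[CH:4]=[CH:3]\OC(C)(C)C`

As drawn, from left to right, either reaction is a [1,5]-sigmatropic hydrogen shift.

The single change between the two structures stands on C3: the trifluoromethyl member carries a trifluoromethyl group there, joined through carbon, and the tert-butoxy member carries a tert-butoxy group, joined through oxygen. The rest of each reactant is the same open chain of seven carbon atoms. A vinyl group is bonded to C9; the double bond C6-C9 is joined through a single bond to the double bond C4-C7; and C4 is bonded to the methylene carbon C3, which bears H3 and the changed group. Each reactant is therefore a conjugated triene, and the tert-butoxy member's reactant is also an ether. In both reactions H3 passes from C3 to C9: H3-C9 forms and H3-C3 breaks. In the same step, C3-C4 rises to a double bond, C7-C6 rises to a double bond, C4-C7 drops to a single bond and C6-C9 drops to a single bond. The changed group stands directly on C3, an atom that loses a bond, and its own bonds stay as drawn. In each product, the methylene carbon C9 links the vinyl group to a conjugated diene running from C6 to C3, with the changed group on C3; the tert-butoxy member's product is an enol ether.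

The zero of both barriers is the reactant at its lowest located minimum; each structure is the one optimised in the gas phase, with the solvent model added by a single-point calculation; the numbers compared are electronic energies at B3LYP-D3(BJ)/def2-SVP; a gap is called only where it is larger than 1.0 kcal/mol. In the gas phase the calculation gives 40.3 kcal/mol for the trifluoromethyl member and 33.3 kcal/mol for the tert-butoxy member, a gap of 7.0 kcal/mol with the tert-butoxy member as the lower. The trifluoromethyl member comes to a barrier of 41.0 kcal/mol in a conductor-like polarizable continuum model of toluene, the tert-butoxy member to one of 33.7 kcal/mol: the two lie 7.3 kcal/mol apart, and the tert-butoxy member has the lower barrier. With the change of medium the trifluoromethyl member's barrier moves by +0.7 kcal/mol and the tert-butoxy member's by +0.4 kcal/mol: the gap (the tert-butoxy member's barrier less the trifluoromethyl member's) goes from -7.0 kcal/mol to -7.3 kcal/mol and so moves by 0.3 kcal/mol. Over 155 counted pairs, made of 114 reactions of this class, 0.2 kcal/mol is the median size of a barrier's move and 0.1 kcal/mol that of a gap's; eight of ten gaps move by 0.3 kcal/mol or less; of the 61 pairs whose gap is called in the gas phase, the order in the conductor-like model of toluene is the same in 59, the reverse in none and too close to call in 2; the count takes in this pair too. With a further pair of the class in view, the gap in the gas phase stands for the gap in the conductor-like model of toluene, give or take 0.3 kcal/mol in eight cases of ten; against a gap's 0.1 kcal/mol, a barrier's own median move is 0.2 kcal/mol: twice as much or more; none of these numbers says how accurate the continuum model is. The gap of this pair moves by 0.3 kcal/mol, which lies within the 0.3 kcal/mol that covers eight cases of ten; the pair's order holds: the tert-butoxy member has the lower barrier in the gas phase and in the conductor-like model of toluene.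

How often such an estimate holds was counted on some computed cases of the class; for further cases it may hold less often.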